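What does the saddle point of this step look like? I write the step down before anything else: `Cc1cc(/C=C/c2ccccc2OCc2ccccc2)cc(C)[c:7]1[O-:8].C=C[CH2:9][Br:1]>>C=C[CH2:9][O:8][c:7]1c(C)cc(/C=C/c2ccccc2OCc2ccccc2)cc1C.[Br-:1]`

The drawing shows a halide displacement at carbon by an aryloxide.

Now I go through the drawing. One bond forms, O8-C9, and one bond breaks, C9-Br1. O8 carries the negative charge and sits on the ring carbon C7. Both ring carbons next to C7 bear a methyl group. C9 is a methylene carbon with a vinyl group on one side and Br1 on the other. The substrate is the partner with O8, and the allyl bromide is the partner with Br1.

So I have two questions. How far apart are O8 and C9 in the transition structure? How long is C9-Br1 there? I take the reactant as my reference, and it has C9-Br1 of length 1.98 Å at the start of the path. The saddle point shows 2.10 Å for O8-C9 and 2.47 Å for C9-Br1 at the transition state. The product has O8-C9 measuring 1.45 Å at the path's end.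

Lengths alone leave a further question open: how much of each bond is present at the transition state? For that I need one definition: the charges and the Wiberg bond orders stem from GFN2-xTB. I find O8-C9 with a bond order of 0.27 in the transition structure and C9-Br1 with a bond order of 0.46.

C7-O8 is drawn single in reactant and product, so I check it too. The saddle point carries C7-O8 with a bond order of 1.34 at the saddle point.

Which partner gives electrons? I look at each one in turn: the substrate has given up charge at the saddle point, and the allyl bromide has taken up charge at the saddle point.

One thing remains, the height. For the energy, the zero is the complex of both partners, in gas-phase electronic energy, unless noted.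

OrbMol v2 (a neural network potential) yielded energies and coordinates.

I commit to the figure for this step: it carries a 12.8 kcal/mol barrier. The barrier comes from one starting conformer. The potential stands in for ωB97M-V/def2-TZVPD.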